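`COC[C:2]([C:4](C)=[CH2:6])=[N+:1]=[N-:3]`

The diazo carbon C2 of `[CH2:6]=[C:4](C)[C:2](COC)=[N+:1]=[N-:3]` bears a methoxymethyl group, and its other neighbour is C4, an alkene carbon with a methyl group and a double bond to the terminal methylene carbon C6. The diazo unit runs from C2 through N1, which carries the formal positive charge, to the terminal N3, which carries the formal negative charge. With its atoms labelled, the step as drawn is `COC[C:2]([C:4](C)=[CH2:6])=[N+:1]=[N-:3]>>COC[C:2]1=[C:4](C)[CH2:6][N:3]=[N:1]1`. The step drawn here, read from left to right, is a 1,5-electrocyclisation of a vinyldiazo compound to a 3H-pyrazole. The one bond that forms is C6-N3, between the methylene end and the terminal nitrogen. C4-C2 rises to a double bond, and C6-C4 and C2-N1 drop to single bonds. The product `COC[C:2]1=[C:4](C)[CH2:6][N:3]=[N:1]1` is a neutral five-membered ring of two nitrogen and three carbon atoms, in which C6 is a methylene group bonded to N3. Barriers from the reactant at its lowest located minimum, in electronic energy, in the gas phase, on geometries optimised at B3LYP-D3(BJ)/def2-SVP. This step's barrier is 26.2 kcal/mol at B3LYP/def2-SVP and 26.0 kcal/mol at B3LYP-D3(BJ)/def2-SVP: it moves by -0.2 kcal/mol. The moves of 99 steps computed alike in its class have the median -0.3 kcal/mol; eight of ten of those steps lie between -0.7 kcal/mol and 0.0 kcal/mol: this step lies inside that span. A small median move, -0.3 kcal/mol: the allowance is what to mind; the barrier at B3LYP-D3(BJ)/def2-SVP of a next step computed alike is estimated by its barrier at B3LYP/def2-SVP with the class's median added, give or take 0.4 kcal/mol: among the steps counted the allowance covered eight of ten or more. By themselves this step's two barriers differ by 0.2 kcal/mol; the class's median added gives a sum of 25.9 kcal/mol, 0.1 kcal/mol away: within the allowance. This step belongs to the 99 steps counted.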